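`C[CH2:8][CH:1]=O`

Which bonds have to be made and broken among C1, C8, H8 and H1 in `C[CH2:8][CH:1]=O>>C[CH:8]=[C:1]=O.[H][H]`? The bonds that change in this step: a hydrogen-hydrogen bond forms, two carbon-hydrogen bonds break and a carbon-carbon single bond becomes a double bond; the members of its class, steps that start from one molecule, drawn from two public data sets and recomputed here, share this pattern. In the steps of one class the same bonds change and the same ones share an atom; the members have at most 9 non-hydrogen atoms.

What is the starting molecule? It is propanal, an aldehyde with a chain of three carbons. C1 is the carbonyl carbon: it carries the oxygen by a double bond, the hydrogen H1 and the neighbouring carbon C8. C8 is a methylene carbon: it carries H8, one further hydrogen, the methyl group and C1.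

Which atoms does each change concern? C8-H8 breaks at the methylene carbon and C1-H1 breaks at the carbonyl carbon. H8-H1 forms between the two hydrogens set free from these adjacent carbons. C8-C1, a single bond in propanal, rises to a double bond.

What comes out of the step? Two molecules: dihydrogen, made of H8 and H1, and methylketene. New in methylketene is the double bond C8-C1. C1 now bears no hydrogen and holds two double bonds, one to C8 and one to the oxygen, while C8 bears the methyl group and one hydrogen.

What shape do the reacting atoms take at the saddle point? There C1, C8, H8 and H1, in that order, form a ring of four atoms.

The two barriers told here count from the minimum at the reactant end of the path; in this class one molecule passes through the saddle point; all at B3LYP-D3(BJ)/def2-SVP, geometries and harmonic frequencies too, as an ideal gas at 298.15 K and 1 atm. Three terms lead from the electronic barrier to the free energy of activation: zero-point energy, thermal enthalpy, and minus the temperature times the entropy, each as a change. For this step the calculation gives 78.8 kcal/mol in electronic energy and 72.8 kcal/mol in free energy: its correction is -6.0 kcal/mol. -6.6 kcal/mol is the median correction over 87 of the class's steps, and -7.8 kcal/mol to -5.6 kcal/mol holds four in five of them; the step told here lies inside that range. To estimate a further step of this class, take 6.6 kcal/mol off its electronic barrier and expect to be within 1.2 kcal/mol, as for at least four in five counted steps. Here: 78.8 kcal/mol less 6.6 kcal/mol leaves 72.2 kcal/mol, against 72.8 kcal/mol computed: 0.6 kcal/mol apart, inside the margin.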